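`C[C:5]([CH:8]=[CH2:7])=[CH2:2].CO/[CH:4]=[CH:9]/[N+](=O)[O-]`

What stands on each side of this step, which bonds between which labelled atoms are new or gone, and how does the step come out in the calculation?

A methyl group sits on C5 of the diene `C[C:5]([CH:8]=[CH2:7])=[CH2:2]`, directly beside the methylene end C2, while C8, the other inner carbon, carries one hydrogen and leads to the methylene end C7. A methoxy group sits on C4 and a nitro group on C9 of the alkene `CO/[CH:4]=[CH:9]/[N+](=O)[O-]`, and these two groups stand trans across the C4-C9 double bond. The product side holds one molecule, `CO[C@@H:4]1[CH2:7][CH:8]=[C:5](C)[CH2:2][C@H:9]1[N+](=O)[O-]`, a cyclohexene that carries the methyl, methoxy and nitro groups. As drawn, from left to right, this step is a Diels-Alder reaction.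

Two bonds form. The new bond C2-C9 links the methylene carbon beside the methyl-bearing C5 to the nitro-bearing carbon, and the new bond C7-C4 links the methylene carbon beside C8 to the methoxy-bearing carbon. These two bonds close a six-membered carbocycle. C4-C9 drops to a single bond. C7-C8 drops to a single bond, and C5-C2 does the same. C8-C5 rises to a double bond. C4 and C9 are drawn as stereocentres in the product, each with one hydrogen.

One set of geometries, optimised at B3LYP-D3(BJ)/def2-SVP, serves both levels; all energies are electronic energies in the gas phase; a reaction energy is the difference between the separate, relaxed molecules of the two sides. From B3LYP-D3(BJ)/def2-SVP to B3LYP-D3(BJ)/def2-TZVP this step's reaction energy goes from -43.8 kcal/mol to -36.4 kcal/mol: a shift of +7.4 kcal/mol. For this class (4,069 counted steps), shifts run from +5.0 kcal/mol to +8.9 kcal/mol in eight cases of ten, with a median of +7.6 kcal/mol; among those counted, this step lies inside that span. For a further step in this class, its reaction energy at B3LYP-D3(BJ)/def2-SVP plus 7.6 kcal/mol stands for the one at B3LYP-D3(BJ)/def2-TZVP, allowing 2.6 kcal/mol (how far that span reaches from its median); that margin is on the change of level alone. This step by the rule: -43.8 kcal/mol plus 7.6 kcal/mol comes to -36.2 kcal/mol, against -36.4 kcal/mol at B3LYP-D3(BJ)/def2-TZVP; the two values lie 0.2 kcal/mol apart, inside the margin. With the geometries unchanged, a better level, ωB97M-V/def2-TZVP, gives this step a reaction energy of -46.1 kcal/mol.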